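Look at what hangs on the ring, and do that ahead of everything else: `C1CC1[C:1]1=[CH:6][CH:5]=[CH:8]C[CH2:2]1>>C1CC1[C:1]1=[CH:2]C[CH2:8][CH:5]=[CH:6]1`. What do you find on the atoms that react? One substituent: the cyclopropyl group on C1. Every other ring carbon carries hydrogen alone. C1 stands right next to C2, the carbon that gives up H2, and it is the one labelled atom with a carbon substituent outside the ring. What does C2 bear? It is a methylene carbon, with H2 and one further hydrogen. And the carbon that receives H2? That is C8, which carries one hydrogen and is doubly bound to C5. C5 and C6 each carry one hydrogen as well. Between C2 and C8 stands one unlabelled methylene group, drawn alike on both sides of the arrow.

As drawn, from left to right, this step is a [1,5]-sigmatropic hydrogen shift.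

What does that mean for the atoms? Walk the chain from C2 through C1, C6 and C5 to C8. You count five carbons, and the hydrogen leaves one end of that chain and arrives at the other. The H2-C2 bond breaks and the H2-C8 bond forms. That makes one bond lost and one bond made, and the remaining changes are changes of order. C2-C1 rises to a double bond, and C6-C5 rises to a double bond. C1-C6 drops to a single bond, and C5-C8 drops to a single bond.

Now check this against the two molecules. Both are cyclohexadienes, six-membered carbon rings with two conjugated double bonds, and they are isomers. Where does the diene run in the reactant? Through C1, C6, C5 and C8, with the cyclopropyl group on its end carbon, C1. Where does it run in the product? Through C2, C1, C6 and C5, with the cyclopropyl group on an inner carbon of the diene, still on C1. What has become of the two ends of the chain? C2 is now a ring carbon with a single hydrogen, and C8 is now a methylene carbon bearing the former H2 and one further hydrogen. The three-membered ring of the cyclopropyl group is drawn alike on both sides.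

Energies are electronic, at B3LYP-D3(BJ)/def2-SVP in the gas phase, counted from the minimum at the reactant end of the path; how far a bond has come means the share made of its change in Wiberg bond order between the path's two ends. The step has a barrier of 43.5 kcal/mol and a reaction energy of +0.6 kcal/mol. The saddle point has H2-C8 at 1.52 Å (bond order 0.44) and H2-C2 at 1.52 Å (bond order 0.44). On the mean the two forming and breaking bonds have come 50% of their way at the saddle point; the 508 steps of its class computed alike show a median of 49%, eight of ten between 47% and 51%: this step lies at the upper edge of that span, within a point of its end. Cut in two at their median reaction energy, -3.4 kcal/mol, these steps stand so: the half with the lower reaction energies has its saddle points at a median of 49%, the other half at 50%: within a point of each other: in this class the two halves do not part; this step is of the half with the higher reaction energies. Three classes, computed alike and ordered by their median reaction energies, each with that median and, behind it, the median of how far the bonds have come at its saddle points: 205 steps of the kind a 1,3-dipolar cycloaddition of a nitrile sulfide to an alkyne: -75.4 kcal/mol, 18%; 2,117 steps of the kind a Claisen-type [3,3]-sigmatropic rearrangement of an allyl vinyl or allyl aryl ether, sulfide or amine: -16.3 kcal/mol, 44%; this step's own class, 508 steps: -3.4 kcal/mol, 49%. A next step of this step's class has 2 points to allow for around the class's median: eight of ten or more of its steps keep within that.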